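`N#C[c:6]1[cH:3][cH:8]o[cH:1]1.O=C(C(F)(F)F)[CH:5]=[CH2:4]`

Two new bonds have to form, C8-C4 and C1-C5, between the ring carbons of the furan `N#C[c:6]1[cH:3][cH:8]o[cH:1]1` and the two alkene carbons of `[CH2:4]=[CH:5]C(=O)C(F)(F)F`. In the same step C3-C6 rises to a double bond, while C8-C3, C6-C1 and C4-C5 each drop to a single bond. The ring oxygen stays bonded to C1 and C8 and ends up as the bridge of the bicyclic product `N#CC1=C[C@H]2C[C@H](C(=O)C(F)(F)F)[C@@H]1O2`. The furan `COc1ccoc1` goes through the same list of bond changes.

What differs between the two reactions? Only the group on C6: a cyano group in one member, a methoxy group in the other, with the same partner in both. C6 is the end of neither forming bond. It stands next to C1, an end of C1-C5, and C8, the ring end of C8-C4, is reached from C6 through C3. Both C3-C6 and C6-C1 run through the carbon that carries the group.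

How high is the barrier in each member? The level is ωB97M-V/def2-TZVP//B3LYP-D3(BJ)/def2-SVP in the gas phase and the energies are given in electronic energy, unless something else is named; a barrier is counted from the separated molecules. The members are compared by their exo transition states, and the endo ones are left out. In the calculation, going from the methoxy member to the cyano member raises the barrier in electronic energy above the separated molecules at ωB97M-V/def2-TZVP//B3LYP-D3(BJ)/def2-SVP in the gas phase by 4.6 kcal/mol, from 12.7 kcal/mol to 17.3 kcal/mol.

Now the two transition states, taken one at a time. The bond orders are of Wiberg's kind, in the IAO basis and the charges are IAO charges, at B3LYP-D3(BJ)/def2-SVP. The ring neighbour of the group is C1. The bond to look at is therefore C1-C5, set beside C8-C4. Which of the two new bonds has come further in each member? At the transition state of the cyano member, C1-C5 is less advanced than C8-C4, and C8-C4 is further along than C1-C5 at the transition state of the methoxy member.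

How evenly do the two bonds change? The synchronicity at the transition state of the methoxy member, 0.57, is smaller than that at the transition state of the cyano member, 0.69.

Where on the path does the saddle point lie? Here the optimised structures give one answer for the pair: the transition state is central in both members. Several other quantities can be set side by side as well. The two members are about the same in the mean share of their change in bond order that the two forming bonds have made, the charge on C8, the charge on C4 and the charge on C5, all at the transition state.

Where does the step end? The reaction energy in electronic energy between the separate, relaxed molecules of the two sides at ωB97M-V/def2-TZVP//B3LYP-D3(BJ)/def2-SVP in the gas phase for the cyano member, -13.5 kcal/mol, is higher than that for the methoxy member, -19.5 kcal/mol.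

The same pair can also be read with the energies from the geometry optimisation, where the barrier in electronic energy above the separated molecules at B3LYP-D3(BJ)/def2-SVP in the gas phase for the methoxy member, 6.7 kcal/mol, is lower than that for the cyano member, 12.5 kcal/mol.

One reacting atom remains, the ring neighbour of the group. What charge does C1 carry in each member? The charge on C1 at the transition state of the cyano member, 0.09 e, is more positive than that at the transition state of the methoxy member, 0.02 e.

Does the charge on C1 go along with the barrier in this pair?

In this pair the lower barrier in electronic energy above the separated molecules at ωB97M-V/def2-TZVP//B3LYP-D3(BJ)/def2-SVP in the gas phase goes with the less positive charge on C1 at the transition state.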